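At the reactant end of the path stand two separate molecules, and the reaction as drawn is `CC(C)/[CH:9]=[S+:8]/[O-:5].CNC(=O)[CH:1]=[CH2:2]>>CNC(=O)[C@@H:1]1[C@H:9](C(C)C)[S:8][O:5][CH2:2]1`. The step drawn here, read from left to right, is a 1,3-dipolar cycloaddition of a sulfine (a thiocarbonyl oxide) to an alkene. In the sulfine, C9 carries one hydrogen and an isopropyl group and is doubly bonded to S8; S8 in turn holds O5, and the drawing places a formal positive charge on S8 and a formal negative charge on O5. In the alkene, C1 carries one hydrogen and the methylamide group, joined through its carbonyl carbon, while C2 is a methylene end. The labels pair the atoms: C9 meets C1, and O5 meets C2. Two bonds form, C9-C1 and O5-C2, and a ring of five atoms closes. Three atoms of the sulfine, C9, S8 and O5, and two of the alkene, C1 and C2, make up that ring, in which sulfur and oxygen stay neighbours. C9-S8 drops to a single bond, and C1-C2 drops to a single bond. The isopropyl group stays on C9, and the methylamide group stays on C1. The transition state taken here is endo, with the amide carbonyl group s-trans to the C1-C2 double bond, and its reacting atoms form a ring of five atoms.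

What follows is electronic energy at B3LYP-D3(BJ)/def2-SVP in the gas phase wherever nothing else is named, with each barrier counted from the complex of the two partners. Bond orders are Wiberg bond orders in the IAO basis. The atoms to look at along the path are C9 and C1, and O5 and C2. 27% into the stretch of the path in which the bonds change, the electronic energy at B3LYP-D3(BJ)/def2-SVP in the gas phase stands at 10.7 kcal/mol above the complex of the two partners; C9-C1 is 2.54 Å long (bond order 0.12), O5-C2 is 2.30 Å long (0.16).

Where along the stretch in which C9-C1 and O5-C2 change does the transition state lie? The transition state comes at 51% of the stretch of the path in which the bonds change. How far have the changes at C9-C1 and O5-C2 come there? Judged by how far the bond changes have come, the transition state is early. How high is the transition state on the way to C9-C1 and O5-C2? The calculation gives a barrier of 15.3 kcal/mol in electronic energy above the complex of the two partners at B3LYP-D3(BJ)/def2-SVP in the gas phase. Right beside it stands a barrier of 23.2 kcal/mol in electronic energy above the complex of the two partners at ωB97M-V/def2-TZVP//B3LYP-D3(BJ)/def2-SVP in the gas phase. Does the passage through C9-C1 and O5-C2 run in a single stage or in several? The path has a single stage. Do C9-C1 and O5-C2 change together or one after the other? C9-C1 reaches half of its change at 61% of the stretch of the path in which the bonds change, and O5-C2 reaches half of its change at 57% of that stretch.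

The eye stays on C9-C1 and O5-C2 at the next point. 73% into the stretch of the path in which the bonds change, the electronic energy at B3LYP-D3(BJ)/def2-SVP in the gas phase stands at 6.4 kcal/mol above the complex of the two partners; C9-C1 is 2.04 Å long (bond order 0.67), O5-C2 is 1.76 Å long (0.73). The point at 73% of that stretch is not the path's end: its energy stands 36.4 kcal/mol above the minimum at the product end of the path. The step as drawn has a -30.0 kcal/mol reaction energy in electronic energy between the minima at the two ends of the path at B3LYP-D3(BJ)/def2-SVP in the gas phase. Oxidised sulfur needs a larger basis than def2-SVP. This step's reaction energy is better taken from ωB97M-V/def2-TZVP, which on the same geometries gives -24.3 kcal/mol.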